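What can a sceptic trust before any energy is in hand? Only the drawing: `C[Si](C)(C)c1cc[c:6](-[c:8]2[n:4][o:7][c:2](=O)[o:5]2)s1>>C[Si](C)(C)c1cc[c:6]([N:4]=[C:8]=[O:5])s1.O=[C:2]=[O:7]`. C8 sits in a five-membered ring with N4, O7, C2 and O5, and C2 carries a carbonyl oxygen outside that ring. C8 also holds C6, a carbon of a thiophene ring. C6 is bonded to the ring sulfur, and the other carbon next to that sulfur carries the trimethylsilyl group.

What has to change between the two sides? C6-N4 forms. C6-C8 breaks, N4-O7 breaks and C2-O5 breaks. C8-O5 rises to a double bond, and O7-C2 rises to a double bond in the carbon dioxide that leaves. The step drawn here, read from left to right, is a loss of carbon dioxide from a dioxazolone to an isocyanate (the Lossen type).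

A drawing carries no energy, so the next thing to establish is where the structures came from. The saddle point and the minima on both sides were optimised at B3LYP-D3(BJ)/def2-SVP in the gas phase, and every other level here is a single point on those structures. Three questions stand open. How high is the barrier at that level? What do the other levels give on the same structures? How far does each stand from the first figure?

The terms come first: unless something else is named, an energy here is an electronic energy at B3LYP-D3(BJ)/def2-SVP in the gas phase and a barrier is counted from the reactant at its lowest located minimum. For the optimised saddle point the calculation finds a 40.7 kcal/mol barrier at B3LYP-D3(BJ)/def2-SVP in the gas phase, in electronic energy, above the reactant at its lowest located minimum. Is that figure tied to its level? A single point with the basis set changed brings a 36.8 kcal/mol barrier at B3LYP-D3(BJ)/def2-TZVP//B3LYP-D3(BJ)/def2-SVP in the gas phase, in electronic energy, above the reactant at its lowest located minimum. Holding the basis set of the optimisation and changing the functional brings a 48.1 kcal/mol barrier at PBE0-D3(BJ)/def2-SVP//B3LYP-D3(BJ)/def2-SVP in the gas phase, in electronic energy, above the reactant at its lowest located minimum. Three further single points differ in both functional and basis set. The first of them carries a 46.2 kcal/mol barrier at M06-2X/6-311+G(d,p)//B3LYP-D3(BJ)/def2-SVP in the gas phase, in electronic energy, above the reactant at its lowest located minimum. The second carries a 45.2 kcal/mol barrier at ωB97X-D/def2-TZVP//B3LYP-D3(BJ)/def2-SVP in the gas phase, in electronic energy, above the reactant at its lowest located minimum. The third carries a 44.3 kcal/mol barrier at ωB97M-V/def2-TZVP//B3LYP-D3(BJ)/def2-SVP in the gas phase, in electronic energy, above the reactant at its lowest located minimum.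

What of the whole step, from one side of the arrow to the other? The structures of the optimisation come with a reaction energy of -39.2 kcal/mol at B3LYP-D3(BJ)/def2-SVP in the gas phase, in electronic energy, between the separate, relaxed molecules of the two sides. In the same sequence of single points, next stand a reaction energy of -42.5 kcal/mol at B3LYP-D3(BJ)/def2-TZVP//B3LYP-D3(BJ)/def2-SVP in the gas phase, in electronic energy, between the separate, relaxed molecules of the two sides and a reaction energy of -33.8 kcal/mol at PBE0-D3(BJ)/def2-SVP//B3LYP-D3(BJ)/def2-SVP in the gas phase, in electronic energy, between the separate, relaxed molecules of the two sides. Then come a reaction energy of -39.6 kcal/mol at M06-2X/6-311+G(d,p)//B3LYP-D3(BJ)/def2-SVP in the gas phase, in electronic energy, between the separate, relaxed molecules of the two sides and a reaction energy of -40.2 kcal/mol at ωB97X-D/def2-TZVP//B3LYP-D3(BJ)/def2-SVP in the gas phase, in electronic energy, between the separate, relaxed molecules of the two sides. The sequence closes with a reaction energy of -35.7 kcal/mol at ωB97M-V/def2-TZVP//B3LYP-D3(BJ)/def2-SVP in the gas phase, in electronic energy, between the separate, relaxed molecules of the two sides.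

That leaves the third question, asked of the barriers one single point at a time. Take the changed basis set to begin with: set against B3LYP-D3(BJ)/def2-SVP, B3LYP-D3(BJ)/def2-TZVP//B3LYP-D3(BJ)/def2-SVP lowers the barrier, counted from the reactant at its lowest located minimum, by 3.9 kcal/mol; both barriers are in electronic energy in the gas phase. Then the single point on the basis set of the optimisation: set against B3LYP-D3(BJ)/def2-SVP, PBE0-D3(BJ)/def2-SVP//B3LYP-D3(BJ)/def2-SVP raises the barrier, counted from the reactant at its lowest located minimum, by 7.4 kcal/mol; both barriers are in electronic energy in the gas phase. Third in the sequence, set against B3LYP-D3(BJ)/def2-SVP, M06-2X/6-311+G(d,p)//B3LYP-D3(BJ)/def2-SVP raises the barrier, counted from the reactant at its lowest located minimum, by 5.5 kcal/mol; both barriers are in electronic energy in the gas phase. Fourth, set against B3LYP-D3(BJ)/def2-SVP, ωB97X-D/def2-TZVP//B3LYP-D3(BJ)/def2-SVP raises the barrier, counted from the reactant at its lowest located minimum, by 4.5 kcal/mol; both barriers are in electronic energy in the gas phase. Fifth, set against B3LYP-D3(BJ)/def2-SVP, ωB97M-V/def2-TZVP//B3LYP-D3(BJ)/def2-SVP raises the barrier, counted from the reactant at its lowest located minimum, by 3.6 kcal/mol; both barriers are in electronic energy in the gas phase.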